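How high is the barrier of this rearrangement, and what do I do when one saddle point comes with several numbers?

Good question, and it helps to begin with the drawing: `FC(F)(F)[C:7]([O:6][C@@H:5](c1ccc(Br)cc1)[CH:3]=[CH2:4])=[NH:8]>>FC(F)(F)[C:7](=[O:6])[NH:8][CH2:4]/[CH:3]=[CH:5]/c1ccc(Br)cc1`. C7 carries a trifluoromethyl group, O6 and a doubly bonded N8 with its hydrogen. O6 links C7 to C5. C5 bears a bromophenyl ring and a hydrogen, and it is joined to C3, the inner carbon of the terminal double bond C3-C4. Reading the two sides against each other, N8-C4 forms and O6-C5 breaks. C7-O6 rises to a double bond and N8-C7 drops to a single bond. C5-C3 rises to a double bond and C3-C4 drops to a single bond. At the transition state the reacting atoms form a ring of six atoms, in a chair. The step drawn here, read from left to right, is a [3,3]-sigmatropic rearrangement of an allylic imidate to an amide (the Overman type).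

What might one guess from the structures alone? The forecaster reasoned that the trifluoromethyl group on C7 would make the oxygen a better leaving group. It reasoned that the bromophenyl ring on C5 would stabilise positive character developing at that carbon. The forecaster concluded that both groups should trim the barrier of an unsubstituted allylic imidate. The forecaster argued that exchanging a carbon-oxygen single bond and a carbon-nitrogen double bond for a carbon-nitrogen single bond and a carbon-oxygen double bond should favour the amide. It expected more help from conjugation of the new alkene with the ring.

Now fix what is being counted: the setting, unless another is named: electronic energy, ωB97M-V/def2-TZVP//B3LYP-D3(BJ)/def2-SVP, the gas phase, with a barrier measured from the reactant at its lowest located minimum. From that zero, the calculation arrives at a barrier of 33.2 kcal/mol above the reactant at its lowest located minimum, in electronic energy at ωB97M-V/def2-TZVP//B3LYP-D3(BJ)/def2-SVP in the gas phase. The blind forecast of 26.0 kcal/mol for the barrier in electronic energy above the reactant at its lowest located minimum at ωB97M-V/def2-TZVP//B3LYP-D3(BJ)/def2-SVP in the gas phase came out 7.2 kcal/mol too low.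

The path itself begins in a minimum of its own, and from there the saddle point has a barrier of 25.4 kcal/mol above the minimum at the reactant end of the path, in electronic energy at ωB97M-V/def2-TZVP//B3LYP-D3(BJ)/def2-SVP in the gas phase.

Now keep the geometries and change the level. One set of structures, the saddle point and the minima on both sides as optimised at B3LYP-D3(BJ)/def2-SVP, gives a barrier in electronic energy above the reactant at its lowest located minimum in the gas phase of 27.2 kcal/mol at B3LYP-D3(BJ)/def2-SVP, 27.6 kcal/mol at B3LYP/6-31G(d), 35.5 kcal/mol at ωB97X-D/def2-SVP, 32.9 kcal/mol at ωB97X-D/def2-TZVP and 33.2 kcal/mol at ωB97M-V/def2-TZVP. Each value can also be set against the geometry's own level, one comparison at a time: going from B3LYP-D3(BJ)/def2-SVP to B3LYP/6-31G(d)//B3LYP-D3(BJ)/def2-SVP, in electronic energy in the gas phase, moves the barrier, counted from the reactant at its lowest located minimum, by 0.4 kcal/mol: the two values count as about the same. Next comes the other functional: going from B3LYP-D3(BJ)/def2-SVP to ωB97X-D/def2-SVP//B3LYP-D3(BJ)/def2-SVP, in electronic energy in the gas phase, raises the barrier, counted from the reactant at its lowest located minimum, by 8.3 kcal/mol, and going from B3LYP-D3(BJ)/def2-SVP to ωB97X-D/def2-TZVP//B3LYP-D3(BJ)/def2-SVP, in electronic energy in the gas phase, raises the barrier, counted from the reactant at its lowest located minimum, by 5.7 kcal/mol.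

Last comes the medium, with two continuum models for each of two solvents. For the first solvent, going from the gas phase to a conductor-like polarizable continuum model of toluene at B3LYP-D3(BJ)/def2-SVP, in electronic energy, lowers the barrier, counted from the reactant at its lowest located minimum, by 2.0 kcal/mol, and going from the gas phase to the SMD (solvation model based on density) continuum model of toluene at B3LYP-D3(BJ)/def2-SVP, in electronic energy, lowers the barrier, counted from the reactant at its lowest located minimum, by 2.2 kcal/mol. For the second, going from the gas phase to a conductor-like polarizable continuum model of acetonitrile at B3LYP-D3(BJ)/def2-SVP, in electronic energy, lowers the barrier, counted from the reactant at its lowest located minimum, by 3.7 kcal/mol, and going from the gas phase to the SMD (solvation model based on density) continuum model of acetonitrile at B3LYP-D3(BJ)/def2-SVP, in electronic energy, lowers the barrier, counted from the reactant at its lowest located minimum, by 4.1 kcal/mol.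

And where does the step lead? The step has a reaction energy that comes to -18.5 kcal/mol between the reactant and the product, each at its lowest located minimum, in electronic energy at ωB97M-V/def2-TZVP//B3LYP-D3(BJ)/def2-SVP in the gas phase. The blind forecast of -20.0 kcal/mol for the reaction energy in electronic energy between the reactant and the product, each at its lowest located minimum at ωB97M-V/def2-TZVP//B3LYP-D3(BJ)/def2-SVP in the gas phase came out 1.5 kcal/mol too low, which counts as a hit. The path has a reaction energy that comes to -26.3 kcal/mol between the minima at the two ends of the path, in electronic energy at ωB97M-V/def2-TZVP//B3LYP-D3(BJ)/def2-SVP in the gas phase. The same path also has a reaction energy that comes to -30.5 kcal/mol between the minima at the two ends of the path, in electronic energy at B3LYP-D3(BJ)/def2-SVP in the gas phase.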